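Two kinds of calculation on one step: what barrier does each give for `C[CH:1]([C:4]#N)[CH2:7][CH:9]=O>>C[CH:1]=[CH2:7].N#[C:4][CH:9]=O`, and what do I allow for on a next step of its class?

Begin with the bonds. C9-C4 forms, C1-C4 breaks, C7-C9 breaks, and C1-C7 rises to a double bond. All four changes belong to one step, with one reactant and two products. What is called its class here: steps of two public data sets, computed anew, whose bonds form, break and change in order between the same elements and in the same pattern as this one's.

Now look at the reactant atom by atom. It is an open chain that runs from a methyl group through C1 and C7 to C9, and it carries two functional groups. C1 bears the methyl group, one hydrogen and the cyano group, whose carbon is C4. C7 is a methylene group between C1 and C9. C9 is the carbon of the aldehyde group and bears one hydrogen and a double bond to oxygen. C4 and C9 have no bond between them in the reactant, where they are linked through C1 and C7. Every species here is neutral, with no formal charge on any atom.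

The cyano group passes from C1 to C9, and each carbon keeps its hydrogens. The carbon-nitrogen triple bond and the carbon-oxygen double bond stand as drawn on both sides. In the transition state the reacting atoms C1, C4, C9 and C7 form a ring of four atoms.

Two molecules leave the step. C1 now bears the methyl group, one hydrogen and a double bond to C7, which makes propene, `C=CC`. C9 now bears the cyano group beside its hydrogen and its oxygen, which gives the second product, `N#CC=O`.

Electronic energies in the gas phase, barriers from the minimum at the reactant end of the path; both levels on geometries from B3LYP-D3(BJ)/def2-SVP. Between M06-2X/def2-TZVP and ωB97M-V/def2-TZVP this step's barrier moves by -0.2 kcal/mol: from 79.9 kcal/mol to 79.7 kcal/mol. The 413 steps of its class computed alike show +0.6 kcal/mol in the median for that change, eight of ten between -0.9 kcal/mol and +1.7 kcal/mol: this step lies inside that span. The barrier at M06-2X/def2-TZVP with the class's median added came within 1.5 kcal/mol of the barrier at ωB97M-V/def2-TZVP in eight of ten or more of these steps: allow for as much on a next step of the class. This step's own sum, 80.5 kcal/mol, misses its barrier at ωB97M-V/def2-TZVP by 0.8 kcal/mol: within the allowance; taken as it is, the barrier at M06-2X/def2-TZVP misses that at ωB97M-V/def2-TZVP by 0.2 kcal/mol; this step is one of the 413 steps counted.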